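`[F:7][C:9][F:6].CC(C)(F)[C:1]#[CH:8]`

Two fluorines, F7 and F6, sit on the carbene carbon C9. The alkyne carbon C8 carries one hydrogen, and its neighbour C1 carries a carbon with one fluorine and two methyl groups. The reaction as drawn is `[F:7][C:9][F:6].CC(C)(F)[C:1]#[CH:8]>>CC(C)(F)[C:1]1=[CH:8][C@@:9]1([F:7])[F:6]`. The step drawn here, read from left to right, is an addition of a singlet carbene to an alkyne (a cyclopropene forms). On the left stand two separate molecules: the carbene, whose carbon holds just its two fluorines, and a terminal alkyne. On the right stands one molecule, a three-membered ring with a double bond in it. C9-C8 and C9-C1 are the new bonds, and C9 on the right has four bonds, to F7, F6, C8 and C1. C8-C1, drawn triple on the left, is drawn double on the right. No pair of bonded atoms comes apart. One set of geometries, optimised at B3LYP-D3(BJ)/def2-SVP, serves both levels; electronic energies in the gas phase are used throughout; by reaction energy is meant the difference between the separate, relaxed molecules of the two sides. This step's reaction energy is -58.3 kcal/mol at B3LYP-D3(BJ)/def2-SVP and -51.9 kcal/mol at ωB97M-V/def2-TZVP: a shift of +6.4 kcal/mol. Within the class, over 239 counted steps, the shift has its median at +6.1 kcal/mol; +5.0 kcal/mol to +7.3 kcal/mol holds eight of ten; this step is among those counted and lies inside that span. As to a further step of the class, the class's rule gives that step's reaction energy at ωB97M-V/def2-TZVP as the one at B3LYP-D3(BJ)/def2-SVP plus 6.1 kcal/mol, usually to within 1.2 kcal/mol (how far that span reaches from its median); the margin tells how well the one level can stand in for the other in this class, not how accurate either is. This step by the rule: -58.3 kcal/mol plus 6.1 kcal/mol comes to -52.2 kcal/mol; the calculation at ωB97M-V/def2-TZVP has -51.9 kcal/mol, 0.3 kcal/mol away, inside the margin.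

How often such an estimate holds was counted on some computed cases of the class; for further cases it may hold less often.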